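Which bonds change in `C[C:4]#[N+:3][CH-:9][C:5](C1OCCO1)=[CH2:7]>>C[C:4]1=[N:3][CH:9]=[C:5](C2OCCO2)[CH2:7]1`, and how high is the barrier of this step?

On the left, C4 bears a methyl group and is joined to N3 by a triple bond. N3 carries the formal positive charge and is also bonded to C9, which has one hydrogen and the formal negative charge. C9 is bonded to C5, and C5 holds a dioxolane ring through that ring's carbon between the two oxygens. C5 is also double-bonded to C7, a methylene end. In the chain C4, N3, C9, C5, C7, the atoms C4 and C7 are the two termini.

As drawn, from left to right, this step is a 1,5-electrocyclisation of a C-vinyl nitrile ylide.

The new bond is C4-C7, which forms between those termini. The triple bond C4-N3 becomes a double bond. C9-C5 rises to a double bond. C5-C7 drops to a single bond. The product is a neutral five-membered ring of four carbons and one nitrogen. In it, C4 bears the methyl group and C7 its two hydrogens.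

The two barriers told here count from the reactant at its lowest located minimum; in this class one molecule passes through the saddle point; all at B3LYP-D3(BJ)/def2-SVP in the gas phase, the geometries and harmonic frequencies too. At absolute zero the vibrations still hold energy, the zero-point energy; its change up to the saddle point corrects the electronic barrier. For this step the calculation gives 12.8 kcal/mol in electronic energy and 12.5 kcal/mol with zero-point energy: its correction is -0.3 kcal/mol. The class is counted over 73 steps: their median correction is -0.5 kcal/mol, and four in five of them fall between -0.6 kcal/mol and -0.3 kcal/mol; the step told here lies at the upper end of that range. With 0.5 kcal/mol taken off, the electronic barrier met the barrier with zero-point energy within 0.2 kcal/mol in at least four of five counted steps; the same serves for a further step of the class. Checked on this step itself: 12.3 kcal/mol from the rule, 12.5 kcal/mol from the calculation, a distance of 0.2 kcal/mol, inside the margin.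

How often such an estimate holds was counted on some computed cases of the class; for further cases it may hold less often.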